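On the board we have `Br[C:8]([CH:4]=[CH2:2])=[CH2:3].FC(F)[CH:9]=[O:6]>>FC(F)[C@@H:9]1[CH2:3][C:8](Br)=[CH:4][CH2:2][O:6]1`. Let us read the left side atom by atom. Bromine sits on C8, an inner carbon of the diene, and C8 also carries the methylene end C3. The other inner carbon, C4, bears one hydrogen and is joined to the second methylene end, C2. Neither methylene end carries a substituent. On the partner, the aldehyde carbon C9 bears the difluoromethyl group and one hydrogen, and O6 is its carbonyl oxygen. So bromine stands one atom away from C3, and the difluoromethyl group stands directly on C9, the carbon that C3 has to reach.

Now the right side. Two bonds form: C3-C9 and C2-O6 are the new bonds, and a six-membered ring closes around O6, with bromine still on C8. C8-C4 rises to a double bond. C3-C8 drops to a single bond, C4-C2 drops to a single bond, and C9-O6 drops to a single bond. The step drawn here, read from left to right, is a hetero-Diels-Alder reaction of a diene with a heterodienophile.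

We locate the saddle point and the minima on both sides at B3LYP-D3(BJ)/def2-SVP, and every other level on our board is a single point on those geometries. How high does this saddle point stand above the separated molecules? What does each other level do to that height? How much energy separates the two sides of the step?

Unless the sentence names something else, read every energy as electronic energy at B3LYP-D3(BJ)/def2-SVP in the gas phase and every barrier as measured from the separated molecules.

We take the shifts before the barriers themselves, one functional after another and one basis set after another. To begin with, in electronic energy in the gas phase, the change from B3LYP-D3(BJ)/def2-SVP to B3LYP/6-31G(d)//B3LYP-D3(BJ)/def2-SVP raises the barrier, counted from the separated molecules, by 6.5 kcal/mol. Keeping the basis set of that entry, we write the next one: in electronic energy in the gas phase, the change from B3LYP-D3(BJ)/def2-SVP to B3LYP-D3(BJ)/6-31G(d)//B3LYP-D3(BJ)/def2-SVP moves the barrier, counted from the separated molecules, by 0.8 kcal/mol: the two values count as about the same. With the basis set alone changed, in electronic energy in the gas phase, the change from B3LYP-D3(BJ)/def2-SVP to B3LYP-D3(BJ)/def2-TZVP//B3LYP-D3(BJ)/def2-SVP raises the barrier, counted from the separated molecules, by 4.2 kcal/mol. Two entries remain, both on another functional. For the first of them, in electronic energy in the gas phase, the change from B3LYP-D3(BJ)/def2-SVP to M06-2X/6-31G(d)//B3LYP-D3(BJ)/def2-SVP raises the barrier, counted from the separated molecules, by 2.0 kcal/mol. For the second, in electronic energy in the gas phase, the change from B3LYP-D3(BJ)/def2-SVP to M06-2X/def2-TZVP//B3LYP-D3(BJ)/def2-SVP raises the barrier, counted from the separated molecules, by 5.8 kcal/mol.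

And the barriers themselves? In the calculation, with the saddle point and the minima on both sides kept as optimised at B3LYP-D3(BJ)/def2-SVP, the barrier in electronic energy above the separated molecules in the gas phase comes to 12.9 kcal/mol at B3LYP-D3(BJ)/def2-SVP, 19.4 kcal/mol at B3LYP/6-31G(d), 12.1 kcal/mol at B3LYP-D3(BJ)/6-31G(d), 17.1 kcal/mol at B3LYP-D3(BJ)/def2-TZVP, 14.9 kcal/mol at M06-2X/6-31G(d) and 18.7 kcal/mol at M06-2X/def2-TZVP.

Now the two sides of the step. How much energy lies between them? The calculation arrives at a reaction energy that comes to -35.3 kcal/mol between the separate, relaxed molecules of the two sides, in electronic energy at B3LYP-D3(BJ)/def2-SVP in the gas phase. Next comes a reaction energy that comes to -30.1 kcal/mol between the separate, relaxed molecules of the two sides, in electronic energy at B3LYP/6-31G(d)//B3LYP-D3(BJ)/def2-SVP in the gas phase. Beside it we write a reaction energy that comes to -35.4 kcal/mol between the separate, relaxed molecules of the two sides, in electronic energy at B3LYP-D3(BJ)/6-31G(d)//B3LYP-D3(BJ)/def2-SVP in the gas phase. The board also takes a reaction energy that comes to -27.5 kcal/mol between the separate, relaxed molecules of the two sides, in electronic energy at B3LYP-D3(BJ)/def2-TZVP//B3LYP-D3(BJ)/def2-SVP in the gas phase. Then comes a reaction energy that comes to -42.1 kcal/mol between the separate, relaxed molecules of the two sides, in electronic energy at M06-2X/6-31G(d)//B3LYP-D3(BJ)/def2-SVP in the gas phase. The closing entry is a reaction energy that comes to -35.8 kcal/mol between the separate, relaxed molecules of the two sides, in electronic energy at M06-2X/def2-TZVP//B3LYP-D3(BJ)/def2-SVP in the gas phase.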